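Look at the groups around the reacting atoms before you think about energies. On one side you have `[O:4]=[C:1]=[CH:10][C:3](=[O:5])Cl`: C3 carries a chlorine and a doubly bonded oxygen, O5, and its neighbour C10, with one hydrogen, is joined to the ketene carbon C1, which bears O4. On the other side you have `[O:8]=[CH:7]C1CC1`: the aldehyde carbon C7 carries a cyclopropyl ring and the oxygen O8. With labels, the step reads `Cl[C:3]([CH:10]=[C:1]=[O:4])=[O:5].C1CC1[CH:7]=[O:8]>>Cl[C:3]1=[CH:10][C:1](=[O:4])[O:8][C@@H:7](C2CC2)[O:5]1`.

What must change? Two bonds form, O5-C7 and C1-O8, and the product carries a six-membered ring. In the drawing, C3-C10 rises to a double bond, O5-C3 drops to a single bond, C10-C1 drops to a single bond and C7-O8 drops to a single bond.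

The step drawn here, read from left to right, is a [4+2] cycloaddition of an alpha-oxoketene with a carbonyl compound to a 1,3-dioxin-4-one.

So how high is the barrier? And when someone asks for "the barrier", which number do you quote? Start by fixing the terms: the level is ωB97M-V/def2-TZVP//B3LYP-D3(BJ)/def2-SVP in the gas phase and the energies are given in electronic energy, unless something else is named; a barrier is counted from the separated molecules. For this saddle point, the calculation arrives at a barrier in electronic energy above the separated molecules at ωB97M-V/def2-TZVP//B3LYP-D3(BJ)/def2-SVP in the gas phase that comes to 2.4 kcal/mol.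

What happens once zero-point vibrations count? You now have a barrier in electronic energy with zero-point energy above the separated molecules at ωB97M-V/def2-TZVP//B3LYP-D3(BJ)/def2-SVP in the gas phase that comes to 4.6 kcal/mol.

The enthalpy of activation is the difference in enthalpy between the saddle point and the starting molecules, with the thermal energy and the pressure-volume term included. For this step you read a barrier in enthalpy above the separated molecules at ωB97M-V/def2-TZVP//B3LYP-D3(BJ)/def2-SVP in the gas phase that comes to 3.8 kcal/mol.

And free energy? Taking the harmonic treatment, you get a barrier in free energy (harmonic, 1 atm) above the separated molecules at ωB97M-V/def2-TZVP//B3LYP-D3(BJ)/def2-SVP in the gas phase that comes to 17.7 kcal/mol. Seen as a shift, going from electronic energy to free energy (harmonic, 1 atm) at B3LYP-D3(BJ)/def2-SVP in the gas phase raises the barrier, counted from the separated molecules, by 15.3 kcal/mol.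

What about the low modes? Treat them differently and the computed value is a barrier in free energy (low modes after Grimme, 1 atm) above the separated molecules at ωB97M-V/def2-TZVP//B3LYP-D3(BJ)/def2-SVP in the gas phase that comes to 18.2 kcal/mol.

Now change the standard state. The harmonic treatment then gives a barrier in free energy (harmonic, 1 M) above the separated molecules at ωB97M-V/def2-TZVP//B3LYP-D3(BJ)/def2-SVP in the gas phase that comes to 15.8 kcal/mol. With the low modes after Grimme, you have a barrier in free energy (low modes after Grimme, 1 M) above the separated molecules at ωB97M-V/def2-TZVP//B3LYP-D3(BJ)/def2-SVP in the gas phase that comes to 16.3 kcal/mol.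

Where does the step lead? The step shows a -14.4 kcal/mol reaction energy in electronic energy between the minima at the two ends of the path at ωB97M-V/def2-TZVP//B3LYP-D3(BJ)/def2-SVP in the gas phase. The path has a -11.6 kcal/mol reaction energy in electronic energy between the minima at the two ends of the path at B3LYP-D3(BJ)/def2-SVP in the gas phase.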